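Notes to self: bonds to make and break, with labels taken from `Cl[C:9](=[CH2:4])[CH:6]=[O:8].C1CO[CH:5]=[CH:1]C1>>Cl[C:9]1=[CH:6][O:8][C@H:1]2CCCO[C@H:5]2[CH2:4]1`. As drawn, from left to right, this step is a hetero-Diels-Alder reaction of a heterodiene with an alkene.

C4-C5 forms and O8-C1 forms. C4-C9 drops to a single bond, C6-O8 drops to a single bond and C5-C1 drops to a single bond, while C9-C6 rises to a double bond.

Left side, the heterodiene `[CH2:4]=[C:9](Cl)[CH:6]=[O:8]`: an open chain running O8, C6, C9, C4. C4 is a methylene end, double-bonded to C9. C9 carries the chlorine and has a single bond to C6. C6 is the aldehyde carbon, with one hydrogen and a double bond to O8.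

The alkene `[CH:1]1=[CH:5]OCCC1` is a six-membered ring with one ring oxygen and three methylene groups. Its double bond is C5-C1: C5 is bonded to the ring oxygen, C1 to a ring methylene, and each has one hydrogen.

Right side, `Cl[C:9]1=[CH:6][O:8][C@H:1]2CCCO[C@H:5]2[CH2:4]1`: two six-membered rings share the C5-C1 bond. The new ring runs O8, C1, C5, C4, C9, C6, and the chlorine is on its alkene carbon C9. C1 and C5 are neighbouring stereocentres, each bearing one oxygen: O8 on C1, the old ring oxygen on C5.

The geometries come from B3LYP-D3(BJ)/def2-SVP and stay the same at both levels; electronic energies in the gas phase are used throughout; each reaction energy is taken between the separate, relaxed molecules of the two sides. This step's reaction energy is -31.3 kcal/mol at B3LYP-D3(BJ)/def2-SVP and -24.6 kcal/mol at B3LYP-D3(BJ)/def2-TZVP; that is a shift of +6.7 kcal/mol. In this class, with 174 steps counted, shifts run from +6.6 kcal/mol to +7.9 kcal/mol in eight cases of ten, with a median of +7.1 kcal/mol; among those counted, this step lies inside that span. With a further step of this class in hand, the estimate of the reaction energy at B3LYP-D3(BJ)/def2-TZVP is the value at B3LYP-D3(BJ)/def2-SVP plus 7.1 kcal/mol, allowing 0.8 kcal/mol (how far that span reaches from its median); what the margin covers is the shift's spread among the counted steps, not the error of either level. On this step: -31.3 kcal/mol plus 7.1 kcal/mol gives -24.2 kcal/mol, against -24.6 kcal/mol at B3LYP-D3(BJ)/def2-TZVP, 0.4 kcal/mol away, inside the margin.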